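Look first at what sits on the atoms that will react. The pyrone `O=c1o[cH:3][cH:1][cH:8][c:2]1C(F)(F)F` is a six-membered ring with the ring oxygen and a carbonyl group side by side. C2 carries the trifluoromethyl group and stands next to the carbonyl carbon, while C3 carries a hydrogen and is bonded to the ring oxygen. In `c1csc([C:9]#[CH:7])c1`, C9 carries the thienyl ring and C7 is the open end of the alkyne, with its hydrogen. The reaction as drawn is `O=c1o[cH:3][cH:1][cH:8][c:2]1C(F)(F)F.c1csc([C:9]#[CH:7])c1>>O=C1O[C@H:3]2[CH:1]=[CH:8][C@:2]1(C(F)(F)F)[C:9](c1cccs1)=[CH:7]2`.

As drawn, from left to right, this step is a Diels-Alder reaction of a 2-pyrone with an alkyne.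

C2-C9 forms and C3-C7 forms in the same step. C8-C1 rises to a double bond. C2-C8 drops to a single bond. C1-C3 drops to a single bond. C7-C9 drops from a triple to a double bond. The lactone unit ends up as a bridge between C2 and C3, and C2 ends up with four carbon neighbours.

What would a chemist guess from the drawing alone? The forecaster reasoned that the pyrone would be a poor diene because it would have to give up some ring stabilisation. It reasoned that the carbonyl and trifluoromethyl groups would pull electron density out of the ring. The forecaster expected the thienyl group to donate into the triple bond. It argued that joining two fully substituted carbons would add cost. The forecaster also thought that this alkyne would be a sluggish partner.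

For the overall energy, the forecaster reasoned that trading multiple bonds for two new single bonds would pay well. It expected the lost ring stabilisation and the bridged lactone to hand part of that back. The forecaster concluded that the step would still release energy.

Now for the figures. Barriers are counted from the separated molecules; unless something else is named they are given in electronic energy, in the gas phase, at ωB97M-V/def2-TZVP//B3LYP-D3(BJ)/def2-SVP. The calculation gives a 24.0 kcal/mol barrier in electronic energy above the separated molecules at ωB97M-V/def2-TZVP//B3LYP-D3(BJ)/def2-SVP in the gas phase. The blind forecast of 27.0 kcal/mol for the barrier in electronic energy above the separated molecules at ωB97M-V/def2-TZVP//B3LYP-D3(BJ)/def2-SVP in the gas phase lies 3.0 kcal/mol over the calculated value.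

How much does that figure depend on the method chosen for the energy? Keeping the structures of the saddle point and of the minima on both sides as B3LYP-D3(BJ)/def2-SVP gave them, the barrier in electronic energy above the separated molecules in the gas phase is 14.1 kcal/mol at B3LYP-D3(BJ)/def2-SVP, 12.5 kcal/mol at B3LYP-D3(BJ)/6-31G(d), 22.2 kcal/mol at ωB97X-D/6-311+G(d,p), 24.5 kcal/mol at ωB97X-D/def2-TZVP and 24.0 kcal/mol at ωB97M-V/def2-TZVP. Take each one in turn against the level that made the geometries. First, set against B3LYP-D3(BJ)/def2-SVP, B3LYP-D3(BJ)/6-31G(d)//B3LYP-D3(BJ)/def2-SVP lowers the barrier, counted from the separated molecules, by 1.6 kcal/mol, both in electronic energy in the gas phase. Next, set against B3LYP-D3(BJ)/def2-SVP, ωB97X-D/6-311+G(d,p)//B3LYP-D3(BJ)/def2-SVP raises the barrier, counted from the separated molecules, by 8.1 kcal/mol, both in electronic energy in the gas phase. Then, set against B3LYP-D3(BJ)/def2-SVP, ωB97X-D/def2-TZVP//B3LYP-D3(BJ)/def2-SVP raises the barrier, counted from the separated molecules, by 10.4 kcal/mol, both in electronic energy in the gas phase.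

The step leads to `O=C1O[C@H]2C=C[C@]1(C(F)(F)F)C(c1cccs1)=C2`. The path shows a -27.8 kcal/mol reaction energy in electronic energy between the minima at the two ends of the path at B3LYP-D3(BJ)/def2-SVP in the gas phase. It also shows a -31.6 kcal/mol reaction energy in electronic energy between the minima at the two ends of the path at ωB97M-V/def2-TZVP//B3LYP-D3(BJ)/def2-SVP in the gas phase. The step has a -36.4 kcal/mol reaction energy in electronic energy between the separate, relaxed molecules of the two sides at ωB97M-V/def2-TZVP//B3LYP-D3(BJ)/def2-SVP in the gas phase. The blind forecast of -25.0 kcal/mol for the reaction energy in electronic energy between the separate, relaxed molecules of the two sides at ωB97M-V/def2-TZVP//B3LYP-D3(BJ)/def2-SVP in the gas phase lies 11.4 kcal/mol over the calculated value.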